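Question: in the step `N#Cc1ccc([C@H:7]([CH3:4])[O:6][CH:9]=[O:8])cc1>>N#Cc1ccc([CH:7]=[CH2:4])cc1.[O:6]=[CH:9][OH:8]`, which of the bonds H4-O8, H4-C4 and C7-O6 have to be made, which have to be broken, and what stands at the reacting atoms?

As drawn, from left to right, this step is an ester pyrolysis (syn elimination of an acid from a carboxylic or carbonic ester).

Answer: H4 passes from C4 to O8, which makes H4-O8 the new bond; H4-C4 is lost, and C7-O6 is lost as well. The reactant is a formate ester. O6 links C7 to the formyl carbon C9, which carries one hydrogen and the carbonyl oxygen O8. C7 is a stereocentre: it bears one hydrogen, the methyl carbon C4 and a benzene ring with a cyano group para to C7. H4 is one of the three hydrogens of that methyl group. The product side holds two separate molecules. One is a styrene with the cyano group para to its vinyl group: C4-C7 rises to a double bond, C7 bears one hydrogen, C4 bears two, and C7 is a stereocentre no longer. The other is formic acid: O6-C9 rises to a double bond, C9-O8 drops to a single bond, O6 is the carbonyl oxygen and O8 the hydroxyl oxygen. At the transition state, H4, C4, C7, O6, C9 and O8 form a ring of six atoms.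

The energies are electronic, in the gas phase; both levels are run on one set of geometries, from B3LYP-D3(BJ)/def2-SVP; a reaction energy is the difference between the separate, relaxed molecules of the two sides.

For this step the calculation gives a reaction energy of 14.4 kcal/mol at B3LYP/def2-SVP and of 18.8 kcal/mol at B3LYP-D3(BJ)/def2-SVP; the shift is +4.4 kcal/mol.

In this class, with 220 steps counted, the median shift is +4.8 kcal/mol, with eight of ten between +3.9 kcal/mol and +6.5 kcal/mol; this step is among those counted and lies inside that span.

As to a further step of the class, the reaction energy at B3LYP-D3(BJ)/def2-SVP is estimated as the one at B3LYP/def2-SVP plus 4.8 kcal/mol; 1.7 kcal/mol is the margin, that span's farthest reach from its median; such a margin covers the move from one level to the other and says nothing of the error left at the second.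

This step by the rule: 14.4 kcal/mol plus 4.8 kcal/mol comes to 19.2 kcal/mol; the value computed at B3LYP-D3(BJ)/def2-SVP is 18.8 kcal/mol; the two values lie 0.4 kcal/mol apart, inside the margin.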